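What can be said before any energy is named? Begin with the structures as drawn: `CO[C:8](=[CH2:3])[CH-:2][N+:5]#[C:7]C#N>>CO[C:8]1=[CH:2][N:5]=[C:7](C#N)[CH2:3]1`. C8 carries a methoxy group and is double-bonded to the methylene end, C3. C2 carries the formal negative charge and stands between C8 and N5. N5 carries the formal positive charge and is triple-bonded to C7, and C7 carries the cyano group. C3 and C7 are the two ends of this open chain, and they are the atoms that must meet. The drawn product holds a five-membered ring. The new bond C7-C3 forms. C8-C3 drops to a single bond, N5-C7 drops to a double bond, and C2-C8 rises to a double bond.

As drawn, from left to right, this step is a 1,5-electrocyclisation of a C-vinyl nitrile ylide.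

What has to be known next is how high the saddle point of this step stands. A sceptic wants more than one figure here. From which starting point is that height counted? Does the figure stay put when the energy method is swapped on unchanged structures? And does it stay put when a medium surrounds the molecule?

Any energy needs its terms fixed beforehand. Here the level is ωB97M-V/def2-TZVP//B3LYP-D3(BJ)/def2-SVP in the gas phase, energies are told in electronic energy and a barrier is measured from the reactant at its lowest located minimum, save where something else is named.

On those terms, the step has a 12.4 kcal/mol barrier above the reactant at its lowest located minimum, in electronic energy at ωB97M-V/def2-TZVP//B3LYP-D3(BJ)/def2-SVP in the gas phase.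

Does the figure depend on the starting point? The computed path offers a further count for the same saddle point, with an 11.7 kcal/mol barrier above the minimum at the reactant end of the path, in electronic energy at ωB97M-V/def2-TZVP//B3LYP-D3(BJ)/def2-SVP in the gas phase.

How far does the figure move with the level of theory? With the saddle point and the minima on both sides kept as optimised at B3LYP-D3(BJ)/def2-SVP, the barrier in electronic energy above the reactant at its lowest located minimum in the gas phase comes to 14.2 kcal/mol at B3LYP-D3(BJ)/def2-SVP, 12.4 kcal/mol at B3LYP-D3(BJ)/6-31G(d), 14.8 kcal/mol at M06-2X/6-311+G(d,p), 15.5 kcal/mol at M06-2X/def2-TZVP and 12.4 kcal/mol at ωB97M-V/def2-TZVP.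

Each of these can be checked against the level of the geometries. In one comparison, going from B3LYP-D3(BJ)/def2-SVP to B3LYP-D3(BJ)/6-31G(d)//B3LYP-D3(BJ)/def2-SVP, in electronic energy in the gas phase, lowers the barrier, counted from the reactant at its lowest located minimum, by 1.8 kcal/mol. In the next, going from B3LYP-D3(BJ)/def2-SVP to M06-2X/6-311+G(d,p)//B3LYP-D3(BJ)/def2-SVP, in electronic energy in the gas phase, moves the barrier, counted from the reactant at its lowest located minimum, by 0.6 kcal/mol: the two values count as about the same. In a third, going from B3LYP-D3(BJ)/def2-SVP to M06-2X/def2-TZVP//B3LYP-D3(BJ)/def2-SVP, in electronic energy in the gas phase, raises the barrier, counted from the reactant at its lowest located minimum, by 1.3 kcal/mol.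

What of the surroundings? For one medium, at B3LYP-D3(BJ)/def2-SVP, in electronic energy, a conductor-like polarizable continuum model of acetonitrile in place of the gas phase moves the barrier, counted from the reactant at its lowest located minimum, by 0.1 kcal/mol: the two values count as about the same, and at B3LYP-D3(BJ)/def2-SVP, in electronic energy, the SMD (solvation model based on density) continuum model of acetonitrile in place of the gas phase moves the barrier, counted from the reactant at its lowest located minimum, by 0.2 kcal/mol: the two values count as about the same. For the other, at B3LYP-D3(BJ)/def2-SVP, in electronic energy, a conductor-like polarizable continuum model of toluene in place of the gas phase moves the barrier, counted from the reactant at its lowest located minimum, by 0.0 kcal/mol: the two values count as about the same, and at B3LYP-D3(BJ)/def2-SVP, in electronic energy, the SMD (solvation model based on density) continuum model of toluene in place of the gas phase moves the barrier, counted from the reactant at its lowest located minimum, by 0.5 kcal/mol: the two values count as about the same.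

Where does the step lead? The step has a reaction energy of -45.8 kcal/mol between the minima at the two ends of the path, in electronic energy at ωB97M-V/def2-TZVP//B3LYP-D3(BJ)/def2-SVP in the gas phase. The step shows a reaction energy of -38.4 kcal/mol between the minima at the two ends of the path, in electronic energy at B3LYP-D3(BJ)/def2-SVP in the gas phase.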